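Bonds to make and break in `C=[C:4](C)[C:5](=O)O.C[NH:2]N>>C[N:2](N)[C:5](=O)O.C=[CH:4]C`: H2-C4 and N2-C5 form, N2-H2 and C5-C4 break. On the left, N2 carries a methyl group, an amino group and H2, and C4 carries a methyl group, a double bond to the methylene end, and C5 of the carboxyl group. On the right, N2 holds C5 in `C[N:2](N)[C:5](=O)O`, and C4 holds the former H2 in `C=CC`. At the saddle point the reacting atoms form a ring of four atoms.

Note on structures: the saddle point and the minima on both sides were optimised at B3LYP-D3(BJ)/def2-SVP in the gas phase, and every other level in these notes is a single point on those structures.

Open questions. How high is the saddle point above the separated molecules at the geometry's own level? What barrier does each other level give on those structures, and how far is it from the first one? What reaction energy goes with each?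

Convention for these notes: energies are given in electronic energy at B3LYP-D3(BJ)/def2-SVP in the gas phase, unless something else is named, and a barrier is counted from the separated molecules. For the saddle point, the calculation gives a 57.6 kcal/mol barrier in electronic energy above the separated molecules at B3LYP-D3(BJ)/def2-SVP in the gas phase. Between the two sides of the step there is a reaction energy of -12.0 kcal/mol in electronic energy between the separate, relaxed molecules of the two sides at B3LYP-D3(BJ)/def2-SVP in the gas phase. Every shift below starts from that barrier.

The next single point, on this basis set, yields a 64.4 kcal/mol barrier in electronic energy above the separated molecules at B3LYP/def2-SVP//B3LYP-D3(BJ)/def2-SVP in the gas phase. The two sides come to a reaction energy of -12.1 kcal/mol in electronic energy between the separate, relaxed molecules of the two sides at B3LYP/def2-SVP//B3LYP-D3(BJ)/def2-SVP in the gas phase. As a shift, going from B3LYP-D3(BJ)/def2-SVP to B3LYP/def2-SVP//B3LYP-D3(BJ)/def2-SVP, in electronic energy in the gas phase, raises the barrier, counted from the separated molecules, by 6.8 kcal/mol.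

On the other basis set, the first single point has a 64.2 kcal/mol barrier in electronic energy above the separated molecules at M06-2X/def2-TZVP//B3LYP-D3(BJ)/def2-SVP in the gas phase. For the two sides, I note a reaction energy of -10.2 kcal/mol in electronic energy between the separate, relaxed molecules of the two sides at M06-2X/def2-TZVP//B3LYP-D3(BJ)/def2-SVP in the gas phase. The shift: going from B3LYP-D3(BJ)/def2-SVP to M06-2X/def2-TZVP//B3LYP-D3(BJ)/def2-SVP, in electronic energy in the gas phase, raises the barrier, counted from the separated molecules, by 6.7 kcal/mol.

The last single point, on the same structures, comes to a 64.9 kcal/mol barrier in electronic energy above the separated molecules at ωB97M-V/def2-TZVP//B3LYP-D3(BJ)/def2-SVP in the gas phase. The two sides come out with a reaction energy of -9.4 kcal/mol in electronic energy between the separate, relaxed molecules of the two sides at ωB97M-V/def2-TZVP//B3LYP-D3(BJ)/def2-SVP in the gas phase. And for the shift, going from B3LYP-D3(BJ)/def2-SVP to ωB97M-V/def2-TZVP//B3LYP-D3(BJ)/def2-SVP, in electronic energy in the gas phase, raises the barrier, counted from the separated molecules, by 7.3 kcal/mol.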